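`CCO[C:8]1=[CH:9][C@H:6]([B:5]2OCCO2)[CH:1]=[CH:7]1`

Start with what sits where on the five-membered carbon ring. C6 carries the boron B5, and B5 sits in its own five-membered ring with two oxygens and a two-carbon bridge. C6 has C9 on one side and C1 on the other. C9 is double-bonded to C8, which carries an ethoxy group, and C1 is double-bonded to C7. A single bond joins C7 to C8 to complete the ring. The step as drawn is `CCO[C:8]1=[CH:9][C@H:6]([B:5]2OCCO2)[CH:1]=[CH:7]1>>CCO[C:8]1=[CH:7][C@@H:1]([B:5]2OCCO2)[CH:6]=[CH:9]1`. In the drawing B5-C6 breaks and B5-C1 forms. C6-C9 rises to a double bond, C7-C8 rises to a double bond, C1-C7 drops to a single bond and C8-C9 drops to a single bond.

The step drawn here, read from left to right, is a [1,5]-sigmatropic shift of a boryl group around a cyclopentadiene ring. The two sides of this step are mirror images of one molecule, which a drawing without stereo marks does not show: the step is degenerate.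

The forecaster reasoned that B5 should only have to pass from C6 to its neighbour C1. The forecaster pictured B5 bridging C6 and C1 at the transition state. It thought the ring should carry cationic character there. The forecaster reasoned that the ethoxy group on C8 should lower the barrier through its lone pair. It reasoned that the oxygens on boron should work the other way by filling the empty boron orbital. The forecaster judged the barrier by weighing these two effects. The forecaster reasoned that a path between two identical ends should be mirror symmetric. It expected a central transition state. It expected the breaking bond and the forming bond to change together. It expected one stage with no intermediate on the way.

Now follow the path from the reactant end. Here the level is B3LYP-D3(BJ)/def2-SVP in the gas phase, energies are told in electronic energy and a barrier is measured from the minimum at the reactant end of the path, save where something else is named. By bond order is meant the Wiberg bond order in the IAO basis, by charge the IAO charge.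

Where does the transition state lie? The transition state is reached at 47% of the stretch of the path in which the bonds change. The atoms to watch there are B5, C1 and C6. The point at 47% of the stretch of the path in which the bonds change has an electronic energy at B3LYP-D3(BJ)/def2-SVP in the gas phase of 12.6 kcal/mol above the minimum at the reactant end of the path, with 1.79 Å for B5-C1 (bond order 0.49), 1.75 Å for B5-C6 (0.55).

How far have the two bonds gone at that point? The blind forecast that the transition state would be central holds: at the transition state the two forming and breaking bonds stand, on average, at 46% of their change in bond order; under 40% counts as early and over 60% as late, so it is central; the per cent of the stretch measures something else, the place on the way.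

Do B5-C1 and B5-C6 change in step or one after the other? B5-C1 reaches half of its change at 46% of the stretch of the path in which the bonds change; B5-C6 reaches half of its change at 51% of that stretch. The blind forecast that the two bonds would change together along the path is left without a verdict here.

The overall shape: the forecast that the path would run in one stage holds: the path runs in one stage.

Then B5-C1 and B5-C6 once more. The point at 74% of the stretch of the path in which the bonds change has an electronic energy at B3LYP-D3(BJ)/def2-SVP in the gas phase of 5.1 kcal/mol above the minimum at the reactant end of the path, with 1.60 Å for B5-C1 (bond order 0.82), 2.07 Å for B5-C6 (0.19). From the point at 74% of that stretch the energy has 7.9 kcal/mol yet to fall to the minimum at the product end of the path. The whole step has a reaction energy that comes to -2.8 kcal/mol in electronic energy between the minima at the two ends of the path at B3LYP-D3(BJ)/def2-SVP in the gas phase.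

How high is the climb? The calculation gives a barrier that comes to 13.4 kcal/mol in electronic energy above the minimum at the reactant end of the path at ωB97M-V/def2-TZVP//B3LYP-D3(BJ)/def2-SVP in the gas phase. The figure for the path itself is a barrier that comes to 12.6 kcal/mol in electronic energy above the minimum at the reactant end of the path at B3LYP-D3(BJ)/def2-SVP in the gas phase. The blind forecast of 14.0 kcal/mol for the barrier in electronic energy above the minimum at the reactant end of the path at B3LYP-D3(BJ)/def2-SVP in the gas phase lies 1.4 kcal/mol over the calculated value and counts as a hit.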